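`COc1ccccc1[C:1]1=[CH:3][CH2:4][O:9][S@@:5](=O)[CH2:2]1`

C1 carries the ortho-methoxyphenyl group and is doubly bonded to C3 in a six-membered ring. C2 is the methylene group between C1 and S5, C4 is the methylene group between C3 and O9, and S5 holds a second oxygen besides O9. The step as drawn is `COc1ccccc1[C:1]1=[CH:3][CH2:4][O:9][S@@:5](=O)[CH2:2]1>>COc1ccccc1[C:1]([CH:3]=[CH2:4])=[CH2:2].O=[S:5]=[O:9]`. The step drawn here, read from left to right, is a retro-hetero-Diels-Alder loss of sulfur dioxide from a sultine to a diene. Two bonds break in this step, C2-S5 and C4-O9. In the drawn product, C2-C1 and C3-C4 each rise to a double bond, O9-S5 rises to a double bond, and C1-C3 drops to a single bond.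

From these structures, the height of the climb would depend on how well the departing fragments are helped along. The forecaster reasoned that the aryl group on C1 would stabilize the emerging diene. It reasoned that the methoxy group should ease the loosening of the polar carbon-oxygen bond. The forecaster judged that a ring of this kind should fall apart readily. For the far end of the path, a stable small molecule and a stabilized aryl diene would be the gain. The forecaster reasoned that the fragmentation would still be uphill in electronic energy, with the entropic gain left out of the count.

Unless something else is named, an energy here is an electronic energy at ωB97M-V/def2-TZVP on geometries from B3LYP-D3(BJ)/def2-SVP in the gas phase, and a barrier is counted from the reactant at its lowest located minimum. For the climb to the saddle point, the calculation gives a barrier in electronic energy above the reactant at its lowest located minimum at ωB97M-V/def2-TZVP//B3LYP-D3(BJ)/def2-SVP in the gas phase that comes to 25.5 kcal/mol. The blind forecast of 21.0 kcal/mol for the barrier in electronic energy above the reactant at its lowest located minimum at ωB97M-V/def2-TZVP//B3LYP-D3(BJ)/def2-SVP in the gas phase was 4.5 kcal/mol too low.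

The same saddle point can also be priced by other functionals. Keeping the structures of the saddle point and of the minima on both sides as B3LYP-D3(BJ)/def2-SVP gave them, the barrier in electronic energy above the reactant at its lowest located minimum in the gas phase is 20.9 kcal/mol at B3LYP-D3(BJ)/def2-SVP, 26.4 kcal/mol at M06-2X/def2-TZVP, 22.1 kcal/mol at PBE0-D3(BJ)/def2-TZVP and 25.5 kcal/mol at ωB97M-V/def2-TZVP. Each of these can be set against the level that produced the geometries. Going from B3LYP-D3(BJ)/def2-SVP to M06-2X/def2-TZVP//B3LYP-D3(BJ)/def2-SVP, in electronic energy in the gas phase, raises the barrier, counted from the reactant at its lowest located minimum, by 5.4 kcal/mol. In the same way, going from B3LYP-D3(BJ)/def2-SVP to PBE0-D3(BJ)/def2-TZVP//B3LYP-D3(BJ)/def2-SVP, in electronic energy in the gas phase, raises the barrier, counted from the reactant at its lowest located minimum, by 1.1 kcal/mol.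

Four continuum treatments of a solvent come next. Going from the gas phase to a conductor-like polarizable continuum model of acetonitrile at B3LYP-D3(BJ)/def2-SVP, in electronic energy, moves the barrier, counted from the reactant at its lowest located minimum, by 0.4 kcal/mol, which counts as about the same. With the second model of that solvent, going from the gas phase to the SMD (solvation model based on density) continuum model of acetonitrile at B3LYP-D3(BJ)/def2-SVP, in electronic energy, moves the barrier, counted from the reactant at its lowest located minimum, by 0.0 kcal/mol, which counts as about the same. A further solvent completes the set. Going from the gas phase to a conductor-like polarizable continuum model of toluene at B3LYP-D3(BJ)/def2-SVP, in electronic energy, moves the barrier, counted from the reactant at its lowest located minimum, by 0.2 kcal/mol, which counts as about the same. Alongside it, going from the gas phase to the SMD (solvation model based on density) continuum model of toluene at B3LYP-D3(BJ)/def2-SVP, in electronic energy, moves the barrier, counted from the reactant at its lowest located minimum, by 0.2 kcal/mol, which counts as about the same.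

The step leads to the diene and sulfur dioxide. The path ends with a reaction energy in electronic energy between the minima at the two ends of the path at ωB97M-V/def2-TZVP//B3LYP-D3(BJ)/def2-SVP in the gas phase that comes to 5.0 kcal/mol. It also has a reaction energy in electronic energy between the minima at the two ends of the path at B3LYP-D3(BJ)/def2-SVP in the gas phase that comes to 6.5 kcal/mol. The two sides show a reaction energy in electronic energy between the separate, relaxed molecules of the two sides at ωB97M-V/def2-TZVP//B3LYP-D3(BJ)/def2-SVP in the gas phase that comes to 11.1 kcal/mol. The blind forecast of 8.0 kcal/mol for the reaction energy in electronic energy between the separate, relaxed molecules of the two sides at ωB97M-V/def2-TZVP//B3LYP-D3(BJ)/def2-SVP in the gas phase was 3.1 kcal/mol too low.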